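`CCOC(=O)[C:1]1=[CH:2][CH:8]=[CH:7][C@@:6]1(C)[C:3](=O)OC`

C6 in `CCOC(=O)[C:1]1=[CH:2][CH:8]=[CH:7][C@@:6]1(C)[C:3](=O)OC` is the one saturated carbon of a five-membered ring, and it carries a methyl group and a methyl ester group whose carbonyl carbon is C3. One ring neighbour of C6, namely C7, bears a hydrogen and stands in a double bond to C8. The other ring neighbour, C1, bears an ethyl ester group and stands in a double bond to C2. The single bond C8-C2 links the two double bonds, so the ring is a cyclopentadiene.

The step as drawn is `CCOC(=O)[C:1]1=[CH:2][CH:8]=[CH:7][C@@:6]1(C)[C:3](=O)OC>>CCOC(=O)[C:1]1=[C:6](C)[C@H:7]([C:3](=O)OC)[CH:8]=[CH:2]1`. On the product side the methyl ester group stands on C7, and the methyl group has stayed on C6. So C3-C6 breaks and C3-C7 forms in the same step: the ester carbon passes from one ring atom to its neighbour. The double bonds must move as well. C2-C1 drops to a single bond and C6-C1 rises to a double bond; C7-C8 drops to a single bond and C8-C2 rises to a double bond. C6 thus ends as a doubly bonded ring carbon with its methyl group, next to C1 and the ethyl ester group, and C7 becomes the saturated ring carbon, with its hydrogen and the methyl ester group. The product `CCOC(=O)[C:1]1=[C:6](C)[C@H:7]([C:3](=O)OC)[CH:8]=[CH:2]1` is again a cyclopentadiene and an isomer of the reactant. C6 is a stereocentre in the reactant, and C7 is a stereocentre in the product.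

How high is the barrier to this one step? Energies are electronic, at B3LYP-D3(BJ)/def2-SVP; the barrier is counted from the minimum at the reactant end of the path; each number in a solvent rests on single points at the gas-phase geometries and is set against the gas phase; 0.5 kcal/mol or less counts as about the same. The calculation assigns the passage of C3 from C6 to C7 a barrier of 28.0 kcal/mol in the gas phase. Acetonitrile lowers the barrier by 0.1 kcal/mol in the conductor-like model and lowers it by 0.4 kcal/mol in SMD: both count as about the same as in the gas phase. Toluene lowers the barrier by 0.1 kcal/mol in the conductor-like model and lowers it by 0.4 kcal/mol in SMD: both count as about the same as in the gas phase. Between the two solvents in the conductor-like model the barrier differs by 0.0 kcal/mol, which counts as about the same. The ester group on C3 keeps its carbonyl oxygen and its methoxy group in reactant and product alike. The charges are IAO charges. The labelled atoms are the five ring carbons C1, C2, C6, C7 and C8 and the ester carbon C3, and the bonds that change at them are C3-C7, which forms, C3-C6, which breaks, and the ring bonds C6-C1, C8-C2, C7-C8 and C2-C1, whose orders change. Signs aside, the labelled atoms bear 0.12 e more charge at the transition state than at the reactant end of the path. Take 100 steps computed alike whose labelled atoms bear over 0.10 e more charge, signs aside, at the transition state: acetonitrile in the conductor-like model lowers the barrier in 62 of them, leaves it about the same in 21 and raises it in 17; this step is among the 21 with about the same barrier; in SMD acetonitrile leaves this step's barrier about the same.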